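The bonds to be made and broken carry their atom labels in the reaction `C[C:2]1=[CH:3]C[CH:1]=[CH:6]1.N#C[C:5]#[CH:9]>>C[C:2]1=[CH:6][C@@H:1]2C[C@H:3]1[C:5](C#N)=[CH:9]2`. As drawn, from left to right, this step is a Diels-Alder reaction with an alkyne as the dienophile. On the left stand a methylcyclopentadiene and cyanoacetylene. In the diene, the five-membered ring runs through C2, C3, a methylene carbon, C1 and C6, with double bonds C3-C2 and C6-C1 and the methyl group on C2. In the alkyne, C5 and C9 share a triple bond; C5 carries the cyano group and C9 a hydrogen. On the right stands one bicyclic molecule, a norbornadiene, in which the methylene carbon is a one-atom bridge between C1 and C3. The new bonds are C3-C5 and C1-C9, and they close a six-membered ring. No bond is broken outright. C3-C2 drops to a single bond, as does C6-C1, while C2-C6 rises to a double bond. C5-C9, triple on the left, is double on the right. The cyano-bearing C5 is bonded to C3, the neighbour of the methyl-bearing C2, and the hydrogen-bearing C9 is bonded to C1. C1 and C3, each with one hydrogen, are stereocentres as drawn. A reaction energy is the difference between the separate, relaxed molecules of the two sides; electronic energies in the gas phase are used throughout; both levels are run on one set of geometries, from B3LYP-D3(BJ)/def2-SVP. From M06-2X/def2-TZVP to ωB97M-V/def2-TZVP this step's reaction energy goes from -37.5 kcal/mol to -41.4 kcal/mol: the reaction energy shifts by -3.9 kcal/mol. For this class (121 counted steps), the median shift is -4.1 kcal/mol, with eight of ten between -5.1 kcal/mol and -3.3 kcal/mol; this step is among those counted and lies inside that span. As to a further step of the class, the estimate of the reaction energy at ωB97M-V/def2-TZVP is the value at M06-2X/def2-TZVP less 4.1 kcal/mol, give or take 1.0 kcal/mol (how far the span above reaches from its median); such a margin covers the move from one level to the other and says nothing of the error left at the second. Worked on this step, -37.5 kcal/mol less 4.1 kcal/mol makes -41.6 kcal/mol; the calculation at ωB97M-V/def2-TZVP has -41.4 kcal/mol; the difference, 0.2 kcal/mol, is inside the margin.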